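`CC(C)[C:5](C(C)C)=[CH:3][CH2:7][N:2]=[N+:9]=[N-:8]>>CC(C)[C:5](C(C)C)([CH:3]=[CH2:7])[N:8]=[N+:9]=[N-:2]`

`N#C[C:5](C#N)=[CH:3][CH2:7][N:2]=[N+:9]=[N-:8]>>N#C[C:5](C#N)([CH:3]=[CH2:7])[N:8]=[N+:9]=[N-:2]`

One class holds both reactions shown: taken from left to right as drawn, either one is a [3,3]-sigmatropic shift of an allylic azide (Winstein rearrangement).

The isopropyl member and the cyano member share one chain of labelled atoms: C5, C3, C7, N2, N9 and N8. On the left-hand side of each stands an allylic azide. Its azide group is bonded through N2 to C7, a methylene carbon, and N8 is the end atom of the azide, with the formal negative charge. C7 is bonded to C3, and C3 carries a double bond to C5. On the right-hand side of each stands another allylic azide. C5 now bears the azide group through N8, N2 is the end atom with the formal negative charge, and C3 and C7 make up a terminal vinyl group. Reading from left to right, N8-C5 forms and N2-C7 breaks. C3-C5 drops to a single bond, and C7-C3 rises to a double bond.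

The one change from member to member lies on C5. The isopropyl member carries two isopropyl groups there, the cyano member two cyano groups, each joined to C5 through its own carbon. On the left-hand side these groups sit on an end of the double bond. On the right-hand side they sit on the carbon that holds N8, next to C3 of the vinyl group.

For both members the reaction energy is taken between the reactant and the product, each at its lowest located minimum, right-hand side less left-hand side; two reaction energies within 1.0 kcal/mol of each other are too close to call; otherwise the more negative one is named as the lower; structures are not part of the comparison: reactants and products are the gas-phase ones in both media; the four reaction energies are electronic energies, computed at B3LYP-D3(BJ)/def2-SVP.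

The isopropyl member's reaction energy in the gas phase amounts to 1.0 kcal/mol, the cyano member's to 14.6 kcal/mol; the difference comes to 13.6 kcal/mol, and the lower value belongs to the isopropyl member.

In a conductor-like polarizable continuum model of acetonitrile the isopropyl member shows a reaction energy of 1.3 kcal/mol, the cyano member one of 17.8 kcal/mol, so that the isopropyl member lies 16.5 kcal/mol lower.

The cyano member's reaction energy less the isopropyl member's equals the energy of an exchange on paper, in which the cyano member's reaction runs forwards and the isopropyl member's backwards.

Putting the conductor-like model of acetonitrile in place of the gas phase shifts the isopropyl member's reaction energy by +0.3 kcal/mol and the cyano member's by +3.2 kcal/mol; with its sign, the difference is +13.6 kcal/mol before and +16.5 kcal/mol after the change, 2.9 kcal/mol apart.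

In this class, where 71 pairs of 50 reactions are counted, a pair's difference changes by a median of 0.6 kcal/mol, against 0.6 kcal/mol for a reaction energy alone, both as sizes; in eight pairs out of ten the change is 1.5 kcal/mol or less; 51 pairs can be ranked in the gas phase, and in the conductor-like model of acetonitrile the ranking is unchanged in 49, reversed in none and lost, as too close, in 2; this pair is part of that count.

If the pair is a new one of this class, take the difference as it stands in the gas phase and use that value in the conductor-like model of acetonitrile: eight pairs out of ten stay within 1.5 kcal/mol; in 49 of the 51 ranked pairs the lower member stays the same; here the difference is no steadier than a single reaction energy, whose median shift is 0.6 kcal/mol against 0.6 kcal/mol; the 1.5 kcal/mol reflects how the differences scatter, not how accurate the continuum model is.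

In this pair the difference changes by 2.9 kcal/mol, outside the rule's 1.5 kcal/mol; the isopropyl member stays the lower member, in the gas phase and in the conductor-like model of acetonitrile.

How often such an estimate holds was counted on some computed cases of the class; for further cases it may hold less often.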